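How high is the barrier that separates the two molecules below from their product?

The step as drawn is `O=[N+]([O-])/[CH:9]=[CH:5]/[CH:4]=[CH2:3].CCC(=O)[C:1](C)=[CH2:8]>>CCC(=O)[C@@:1]1(C)[CH2:3][CH:4]=[CH:5][C@H:9]([N+](=O)[O-])[CH2:8]1`. The step drawn here, read from left to right, is a Diels-Alder reaction. Partner A is `[CH2:3]=[CH:4]/[CH:5]=[CH:9]/[N+](=O)[O-]`, which bears C3, C4, C5 and C9, and partner B is `[CH2:8]=[C:1](C)C(=O)CC`, which bears C1 and C8.

Start from the atoms. In partner A, C3 is a methylene end, and C9, at the other end of the chain, carries the nitro group. In partner B, C8 is a methylene end, and C1 carries a methyl group and the propanoyl group. Two bonds form, C3-C1 and C9-C8, and a six-membered ring closes. C3-C4 drops to a single bond, C5-C9 drops to a single bond, and C1-C8 drops to a single bond, while C4-C5 rises to a double bond. Each new bond has one end on a substituted carbon: C9 for C9-C8, and C1 for C3-C1. Are the two new bonds alike at the saddle point?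

The transition state is exo, with propanoyl as the reference group, and its reacting atoms form a ring of six atoms. The optimised structure has C3-C1 at 2.41 Å and C9-C8 at 2.13 Å at the transition state. The same two bonds end up with C3-C1 measuring 1.55 Å at the product end of the path and C9-C8 measuring 1.52 Å.

Lengths alone leave open how much of each bond exists. Bond orders are Wiberg bond orders in the IAO basis and charges are IAO charges, at B3LYP-D3(BJ)/def2-SVP. In these terms, the bond order of C3-C1 at the transition state, 0.27, is smaller than that of C9-C8, 0.40. C3-C1 stands at 28% of its change in bond order at the transition state, and C9-C8 stands at 40% of its change in bond order. The structure also has a synchronicity of 0.83 at the transition state.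

What has happened to the old framework by then? The three drawn double bonds appear as a C3-C4 bond order of 1.54 at the transition state, a C5-C9 bond order of 1.42 and a C1-C8 bond order of 1.45. The drawn single bond between two of them has a C4-C5 bond order of 1.38.

Where does this point lie between the two ends? On average the two forming bonds stand at 34% of their change in bond order, and the saddle point is early. Is there an intermediate on the way? Along the path the bonds change in one stage.

Does either partner hand electrons to the other on the way up? The calculation has a net charge of 0.00 e on partner A at the transition state and a net charge of 0.00 e on partner B at the transition state.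

Now the opening question. What follows is electronic energy at ωB97M-V/def2-TZVP on geometries from B3LYP-D3(BJ)/def2-SVP in the gas phase, with each barrier counted from the separated molecules, wherever nothing else is named. The climb comes out as a barrier of 18.2 kcal/mol at ωB97M-V/def2-TZVP//B3LYP-D3(BJ)/def2-SVP in the gas phase, in electronic energy, above the separated molecules.

What does bending each partner into shape cost? The electronic distortion energy of partner B at B3LYP-D3(BJ)/def2-SVP in the gas phase, 11.3 kcal/mol, is smaller than that of partner A, 18.7 kcal/mol. On the balance of cost and attraction, the 18.7 kcal/mol of electronic energy to distort partner A, the 11.3 kcal/mol of electronic energy to distort partner B and the electronic interaction energy of -18.4 kcal/mol between them add up to the barrier of 11.6 kcal/mol in electronic energy above the separated molecules at B3LYP-D3(BJ)/def2-SVP in the gas phase.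

And where does the step end? The path closes with a -46.0 kcal/mol reaction energy at ωB97M-V/def2-TZVP//B3LYP-D3(BJ)/def2-SVP in the gas phase, in electronic energy, between the separate, relaxed molecules of the two sides.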